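Question: what barrier does the step below have at each of three levels of theory on one set of geometries, and how far do the numbers differ from level to level?

On the five-membered ring of `CO[c:6]1[cH:9][cH:4]o[cH:2]1` a methoxy group sits on C6, directly next to the reacting atom C2, and the ring oxygen links C2 to the other reacting atom, C4. On `CC/[CH:1]=[N:3]/C` an ethyl group sits on C1 and a methyl group on N3. The product drawn on the right is `CC[C@H:1]1[C@@H:2]2O[C@@H:4]([CH:9]=[C:6]2OC)[N:3]1C`. Two bonds form, C2-C1 and C4-N3. In the drawing C1-N3 drops to a single bond, C2-C6 and C9-C4 each drop to a single bond, and C6-C9 rises to a double bond.

The step drawn here, read from left to right, is a hetero-Diels-Alder reaction of a diene with a heterodienophile.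

At the saddle point the reacting atoms form a ring of six atoms, and the shape is endo, with the ethyl group as the reference group. The saddle point and the minima on both sides were optimised at B3LYP-D3(BJ)/def2-SVP, and every other level is a single point on those geometries. How high is the barrier on these structures? What does each of the other levels give? How far does each of those numbers lie from the one at the geometry's own level?

The level is B3LYP-D3(BJ)/def2-SVP in the gas phase, the energies are given in electronic energy and a barrier is counted from the separated molecules, unless something else is named. The step carries a barrier of 24.2 kcal/mol in electronic energy above the separated molecules at B3LYP-D3(BJ)/def2-SVP in the gas phase. A change of basis set comes next, and the calculation yields a barrier of 28.3 kcal/mol in electronic energy above the separated molecules at B3LYP-D3(BJ)/def2-TZVP//B3LYP-D3(BJ)/def2-SVP in the gas phase. A change of functional, back on the original basis set, yields a barrier of 25.4 kcal/mol in electronic energy above the separated molecules at ωB97X-D/def2-SVP//B3LYP-D3(BJ)/def2-SVP in the gas phase.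

What separates the two sides of the step? For the balance of the whole reaction the calculation has a -4.6 kcal/mol reaction energy in electronic energy between the separate, relaxed molecules of the two sides at B3LYP-D3(BJ)/def2-SVP in the gas phase. The change of basis set brings a 0.7 kcal/mol reaction energy in electronic energy between the separate, relaxed molecules of the two sides at B3LYP-D3(BJ)/def2-TZVP//B3LYP-D3(BJ)/def2-SVP in the gas phase. The change of functional brings a -10.9 kcal/mol reaction energy in electronic energy between the separate, relaxed molecules of the two sides at ωB97X-D/def2-SVP//B3LYP-D3(BJ)/def2-SVP in the gas phase.

Now the barriers again, each set against the geometry's own level. From B3LYP-D3(BJ)/def2-SVP to B3LYP-D3(BJ)/def2-TZVP//B3LYP-D3(BJ)/def2-SVP the barrier, counted from the separated molecules, rises by 4.1 kcal/mol; both barriers are in electronic energy in the gas phase. From B3LYP-D3(BJ)/def2-SVP to ωB97X-D/def2-SVP//B3LYP-D3(BJ)/def2-SVP the barrier, counted from the separated molecules, rises by 1.2 kcal/mol; both barriers are in electronic energy in the gas phase. Outside that comparison, ωB97M-V/def2-TZVP, which benchmarks usually find more accurate, gives this step a reaction energy of -8.8 kcal/mol on the same geometries. In electronic energy the step is therefore downhill, not uphill.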